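Two bonds have to be made in `Cl[C:5]([CH:1]=[C:6]=[O:7])=[O:4].COC(=O)c1ccc([C:9](C)=[O:3])cc1>>COC(=O)c1ccc([C@@:9]2(C)[O:4][C:5](Cl)=[CH:1][C:6](=[O:7])[O:3]2)cc1`: O4-C9 and C6-O3. As drawn, from left to right, this step is a [4+2] cycloaddition of an alpha-oxoketene with a carbonyl compound to a 1,3-dioxin-4-one.

No atom leaves either molecule, and the remaining bond changes lie among the atoms that end up in the new ring. C9-O3 drops to a single bond, O4-C5 drops to a single bond, and C1-C6 drops to a single bond, while C5-C1 rises to a double bond.

On the left of the arrow, the alpha-oxoketene `Cl[C:5]([CH:1]=[C:6]=[O:7])=[O:4]` is an open chain of three carbons. C5 is an acid chloride carbon, bearing the chlorine and the doubly bonded O4. The middle carbon, C1, carries the chain's one hydrogen. C6 is the ketene carbon at the far end, and O7 is the oxygen on it.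

The carbonyl compound `COC(=O)c1ccc([C:9](C)=[O:3])cc1` is a ketone. Its carbon C9 bears the doubly bonded O3, a methyl group and a benzene ring, and the para position of that ring carries a methyl ester group.

On the right of the arrow stands a single molecule, `COC(=O)c1ccc([C@@:9]2(C)[O:4][C:5](Cl)=[CH:1][C:6](=[O:7])[O:3]2)cc1`, which holds a six-membered ring. In this ring, C9 has O3 and O4 as neighbours, with the methyl group and the benzene ring as its other two substituents, and it is drawn with a defined configuration. C5 is now a ring carbon bearing the chlorine, and C6 is a ring carbonyl carbon with O7 as its carbonyl oxygen.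

The comparison is of electronic energies in the gas phase; by reaction energy is meant the difference between the separate, relaxed molecules of the two sides; the geometries come from B3LYP-D3(BJ)/def2-SVP and stay the same at both levels. This step's reaction energy is -9.5 kcal/mol at B3LYP/def2-SVP and -17.7 kcal/mol at B3LYP-D3(BJ)/def2-SVP, a shift of -8.2 kcal/mol. Among the 473 steps counted for this class, the shift has its median at -6.1 kcal/mol; -7.6 kcal/mol to -4.3 kcal/mol holds eight of ten; this step, one of those counted, lies under that span. With a further step of this class in hand, the reaction energy at B3LYP-D3(BJ)/def2-SVP is estimated as the one at B3LYP/def2-SVP less 6.1 kcal/mol, allowing 1.8 kcal/mol (how far the span above reaches from its median); the margin is on the shift between the two levels alone, not on how accurate either level is. On this step: -9.5 kcal/mol less 6.1 kcal/mol gives -15.6 kcal/mol; the calculation at B3LYP-D3(BJ)/def2-SVP has -17.7 kcal/mol, a gap of 2.1 kcal/mol, outside the margin.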